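`c1ccc(C[C@@H:3]2[CH:7]=[CH:2][CH:9]=[CH:1]2)cc1`

H3-C1 and H3-C3 are the bonds that have to be made and broken in `c1ccc(C[C@@H:3]2[CH:7]=[CH:2][CH:9]=[CH:1]2)cc1>>c1ccc(C[C:3]2=[CH:7][CH:2]=[CH:9][CH2:1]2)cc1`. The step drawn here, read from left to right, is a [1,5]-sigmatropic hydrogen shift.

What is the molecule on the left? It is `[CH:2]1=[CH:7][CH:3](Cc2ccccc2)[CH:1]=[CH:9]1`, a cyclopentadiene with a benzyl group on its saturated ring carbon. The carbon ring has five members and holds two double bonds, joined through one single bond. C3 is the saturated carbon, and it carries H3 and the benzyl group. Its ring neighbours are C7 and C1. The double bonds lie between C7 and C2 and between C9 and C1, and the single bond joins C2 to C9.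

What is the molecule on the right? It is `[CH:2]1=[CH:9][CH2:1][C:3](Cc2ccccc2)=[CH:7]1`, again a cyclopentadiene with a benzyl group, and an isomer of the reactant. C1 is now the saturated ring carbon, and it carries the former H3 beside its own hydrogen. C3 has no hydrogen left. It keeps the benzyl group and stands in a double bond to C7.

Which bonds to hydrogen change? H3-C3 breaks and H3-C1 forms. One hydrogen thus passes from C3 to its ring neighbour C1, and every carbon stays joined to the same carbons as in the reactant.

What happens to the bonds between the ring carbons? C3-C7 rises to a double bond. C2-C9 rises to a double bond as well. C7-C2 drops to a single bond, and C9-C1 drops to a single bond. These four bonds change in order alone, so none of them counts as formed or broken.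

What do the reacting atoms bear? The benzyl group on C3 is the one substituent of the ring, and it stays on C3 from left to right. Its methylene link joins C3 to a phenyl ring, and no bond of that link or of the phenyl ring changes. C1, C7, C2 and C9 each carry one hydrogen in the reactant and no other group.

Counted from the minimum at the reactant end of the path, the energies are electronic, at B3LYP-D3(BJ)/def2-SVP in the gas phase; how far a bond has come is measured by the share made of its change in Wiberg bond order from end to end of the path. The step has a barrier of 24.8 kcal/mol and a reaction energy of -3.3 kcal/mol. The saddle point has H3-C1 at 1.32 Å (bond order 0.43) and H3-C3 at 1.31 Å (bond order 0.44). 49%: so far, on the mean, the two forming and breaking bonds have come at the saddle point; over 508 steps of the class, computed alike, the median is 49%, and the middle eight tenths run from 47% to 51%: this step lies inside that span. Of these steps the half with a reaction energy of -3.4 kcal/mol or under has its saddle points at a median of 49%, the other half at 50%: within a point of each other: in this class the two halves do not part; this step is of the half with the higher reaction energies. Beside two other classes computed alike, from the most downhill on, each with its median reaction energy and the median of how far the bonds have come at its saddle points: a 1,3-dipolar cycloaddition of an azomethine imine to an alkene, 120 steps: -37.5 kcal/mol, 31%; a propargyl Claisen-type [3,3]-sigmatropic rearrangement to an allene, 120 steps: -24.9 kcal/mol, 38%; this step's class, 508 steps: -3.4 kcal/mol, 49%. A next step of this step's class has 2 points to allow for around the class's median: eight of ten or more of its steps keep within that.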